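`[H]/N=[C:4](\[O:3]/[CH:7]=C\C)[NH2:2]`

Student: When someone quotes a barrier for this fragmentation, how does the number depend on the level at which it was evaluated?

Tutor: Start with the ring in which the bonds change. At the saddle point the reacting atoms N2, C4, O3 and C7 form a ring of four atoms. The reactant is `[H]/N=[C:4](\[O:3]/[CH:7]=C\C)[NH2:2]`. In it C4 carries the amino nitrogen N2 and the oxygen O3, and O3 is joined to the alkenyl carbon C7. The products are `C/C=[CH:7]\[NH2:2]` and `N=[C:4]=[O:3]`. Reading one side against the other, N2-C7 forms, while C7-O3 breaks and C4-N2 breaks. C4-O3 rises to a double bond in the small fragment that leaves. The amino group thus passes from C4 to C7, and the oxygen stays with C4.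

The saddle point and the minima on both sides of it were optimised at B3LYP-D3(BJ)/def2-SVP; each of the other two levels is a single point on those geometries. Two things are open. What does going to each other level do to the barrier? And how high is the barrier itself at each level?

A word on conventions comes before any energy: what follows is electronic energy at B3LYP-D3(BJ)/def2-SVP in the gas phase wherever nothing else is named, with each barrier counted from the minimum at the reactant end of the path.

Now the shifts, one level after the other. For the first of them, in electronic energy in the gas phase, the change from B3LYP-D3(BJ)/def2-SVP to M06-2X/def2-TZVP//B3LYP-D3(BJ)/def2-SVP raises the barrier, counted from the minimum at the reactant end of the path, by 2.7 kcal/mol. For the second, in electronic energy in the gas phase, the change from B3LYP-D3(BJ)/def2-SVP to ωB97M-V/def2-TZVP//B3LYP-D3(BJ)/def2-SVP moves the barrier, counted from the minimum at the reactant end of the path, by 0.0 kcal/mol, which counts as about the same.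

With the shifts told, the barriers themselves can be set side by side in the same order of levels: with the saddle point and the minima on both sides kept as optimised at B3LYP-D3(BJ)/def2-SVP, the barrier in electronic energy above the minimum at the reactant end of the path in the gas phase comes to 59.0 kcal/mol at B3LYP-D3(BJ)/def2-SVP, 61.8 kcal/mol at M06-2X/def2-TZVP and 59.0 kcal/mol at ωB97M-V/def2-TZVP.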